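How far does the barrier of this tetrazole step move between two kinds of calculation, and what do I allow for on the next step of its class?

Let us begin with the groups at the reacting atoms, read straight off the drawing: `C[c:8]1[n:6][n:5][n:2](-c2ccc(-c3ccco3)cc2)[n:1]1>>C[C:8]#[N+:1][N-:2]c1ccc(-c2ccco2)cc1.[N:6]#[N:5]`. The step drawn here, read from left to right, is a loss of dinitrogen from a 2,5-disubstituted tetrazole to a nitrile imine.

The reactant is a five-membered ring of one carbon and four nitrogens. Going round it, the atoms run C8, N1, N2, N5, N6, and N6 is joined back to C8. A methyl group sits on C8, the one carbon of the ring. A benzene ring sits on N2, and the benzene carbon opposite the point of attachment carries a furan ring, joined through the furan carbon next to its oxygen. N1, N5 and N6 carry no substituent. The two substituted ring atoms, C8 and N2, are therefore separated on one side by N1 alone and on the other side by the pair N5 and N6.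

Now the changes. Two bonds break, C8-N6 and N2-N5, and these are the two bonds that tie the pair N5 and N6 to the rest of the ring. The ring opens, and that pair leaves as a molecule of its own, dinitrogen, in which N5-N6 rises to a triple bond. In the same step, C8-N1 rises to a triple bond. The other product is an open chain: C8 bears the methyl group, N1 bears a formal positive charge, and N2 bears a formal negative charge along with the benzene ring and its furan.

Geometries from B3LYP-D3(BJ)/def2-SVP; on them electronic energies in the gas phase, barriers from the minimum at the reactant end of the path. Between B3LYP-D3(BJ)/def2-SVP and B3LYP-D3(BJ)/def2-TZVP this step's barrier moves by -3.3 kcal/mol: from 39.0 kcal/mol to 35.7 kcal/mol. The 55 steps of its class computed alike show -3.4 kcal/mol in the median for that change, eight of ten between -3.7 kcal/mol and -3.3 kcal/mol: this step lies at the upper edge of that span. Add the class's median to a barrier at B3LYP-D3(BJ)/def2-SVP: in eight of ten or more of these steps the sum lay within 0.3 kcal/mol of the barrier at B3LYP-D3(BJ)/def2-TZVP; on a next step of the class allow for as much. This step's own sum, 35.6 kcal/mol, misses its barrier at B3LYP-D3(BJ)/def2-TZVP by 0.1 kcal/mol: within the allowance; with nothing added the two barriers lie 3.3 kcal/mol apart; this step is one of the 55 steps counted.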